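The ring of atoms in which the bonds change has five members at the saddle point, and it can be read off the reaction as drawn: `CC[N+:9](=[CH2:1])[O-:4].CC(=O)[C:3](C)=[CH2:8]>>CC[N:9]1[CH2:1][C@:3](C)(C(C)=O)[CH2:8][O:4]1`. As drawn, from left to right, this step is a 1,3-dipolar cycloaddition of a nitrone to an alkene.

Start on the left. N9 bears an ethyl group, a double bond to C1 and a single bond to O4; N9 carries the positive charge and O4 the negative one. In the other molecule C3 and C8 share a double bond. C8 is a plain methylene end, and C3 bears a methyl group and an acetyl group. Those two groups stay on C3 in the product. Two bonds form, C1-C3 and O4-C8. C1-N9 drops to a single bond, and C3-C8 drops to a single bond. The saddle point for this step is endo, with acetyl as the reference group, and s-cis.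

The saddle point and the minima on both sides were optimised at B3LYP-D3(BJ)/def2-SVP. Every other level here is a single point on those geometries. How high is the barrier for joining these two molecules? What does the reaction energy come to? And how far do those numbers differ from one level to the next?

What follows is electronic energy at B3LYP-D3(BJ)/def2-SVP in the gas phase, with each barrier counted from the separated molecules, wherever nothing else is named. The step carries a 3.4 kcal/mol barrier at B3LYP-D3(BJ)/def2-SVP in the gas phase, in electronic energy, above the separated molecules. Between its two sides stands a -26.5 kcal/mol reaction energy at B3LYP-D3(BJ)/def2-SVP in the gas phase, in electronic energy, between the separate, relaxed molecules of the two sides.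

Keep the same functional and change the basis set. The same structures now carry a 9.3 kcal/mol barrier at B3LYP-D3(BJ)/def2-TZVP//B3LYP-D3(BJ)/def2-SVP in the gas phase, in electronic energy, above the separated molecules. From B3LYP-D3(BJ)/def2-SVP to B3LYP-D3(BJ)/def2-TZVP//B3LYP-D3(BJ)/def2-SVP the barrier, counted from the separated molecules, rises by 5.9 kcal/mol; both barriers are in electronic energy in the gas phase. For the two sides, the calculation has a -18.4 kcal/mol reaction energy at B3LYP-D3(BJ)/def2-TZVP//B3LYP-D3(BJ)/def2-SVP in the gas phase, in electronic energy, between the separate, relaxed molecules of the two sides.

A second functional comes next, in two basis sets. The step here shows a 5.4 kcal/mol barrier at ωB97X-D/def2-SVP//B3LYP-D3(BJ)/def2-SVP in the gas phase, in electronic energy, above the separated molecules. From B3LYP-D3(BJ)/def2-SVP to ωB97X-D/def2-SVP//B3LYP-D3(BJ)/def2-SVP the barrier, counted from the separated molecules, rises by 2.0 kcal/mol; both barriers are in electronic energy in the gas phase. The two sides stand at a -33.3 kcal/mol reaction energy at ωB97X-D/def2-SVP//B3LYP-D3(BJ)/def2-SVP in the gas phase, in electronic energy, between the separate, relaxed molecules of the two sides.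

What about the other basis set for that functional? The structures carry a 9.0 kcal/mol barrier at ωB97X-D/6-311+G(d,p)//B3LYP-D3(BJ)/def2-SVP in the gas phase, in electronic energy, above the separated molecules. From B3LYP-D3(BJ)/def2-SVP to ωB97X-D/6-311+G(d,p)//B3LYP-D3(BJ)/def2-SVP the barrier, counted from the separated molecules, rises by 5.6 kcal/mol; both barriers are in electronic energy in the gas phase. Across the step comes a -27.7 kcal/mol reaction energy at ωB97X-D/6-311+G(d,p)//B3LYP-D3(BJ)/def2-SVP in the gas phase, in electronic energy, between the separate, relaxed molecules of the two sides.

A third functional remains, and it has a second starting point for its barrier. Its account of the two sides is a -33.8 kcal/mol reaction energy at PBE0-D3(BJ)/def2-SVP//B3LYP-D3(BJ)/def2-SVP in the gas phase, in electronic energy, between the separate, relaxed molecules of the two sides. From B3LYP-D3(BJ)/def2-SVP to PBE0-D3(BJ)/def2-SVP//B3LYP-D3(BJ)/def2-SVP the barrier, counted from the separated molecules, falls by 1.7 kcal/mol; both barriers are in electronic energy in the gas phase. The step carries a 1.7 kcal/mol barrier at PBE0-D3(BJ)/def2-SVP//B3LYP-D3(BJ)/def2-SVP in the gas phase, in electronic energy, above the separated molecules. From the other starting point, the same saddle point shows an 8.4 kcal/mol barrier at PBE0-D3(BJ)/def2-SVP//B3LYP-D3(BJ)/def2-SVP in the gas phase, in electronic energy, above the complex of the two partners. One caution: in a basis of this size each partner borrows the other's basis functions once the two are close, which lowers the complex and the transition state by a few kcal/mol against the separated molecules (basis-set superposition).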